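Let us begin with what the forecaster could see, and what not. On the board stands the reactant `N#CC1CCC1`, beside it the product `[C-]#[N+]C1CCC1`, and the whole change with its labels is `C1C[CH:6]([C:4]#[N:2])C1>>C1C[CH:6]([N+:2]#[C-:4])C1`. The forecaster was given the two structures, the two bonds that change, the method and the medium. No energy, no length and no frequency of the calculation was shown to it.

What can any of us read off the drawing? The four-membered ring carries a cyano group on C6. In the reactant C6 is bonded to C4, and C4 is triply bonded to N2. In the product C6 is bonded to N2, which now bears the formal positive charge, and C4 sits at the end with the formal negative charge. The bond C4-C6 breaks. The bond N2-C6 forms. The rest of the ring is drawn the same on both sides. The three reacting atoms close a ring of three at the transition state.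

Now the reasoning. The forecaster pictured C6 bridging C4 and N2 while the triple bond would stay essentially intact. It reasoned that the migrating carbon would carry partial positive character and that the cyanide fragment would behave as a partly detached anion. The forecaster thought that a secondary carbon in a four-membered ring should support that positive character and that this should take something off the barrier. The forecaster argued that the shift of a saturated carbon across a triple bond should still be intrinsically costly, since the old sigma bond would have to be almost gone before nitrogen could engage. It also expected the product to lie above the reactant and expected that difference to add to the barrier. For the geometry, the forecaster pictured C6 roughly above the midpoint of the triple bond, so both partial bonds should be long. The forecaster judged that two stretched distances in a triangle symmetric by nature should mean a central position.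

We turn to the calculation, geometry to begin with. The saddle point it locates has a single imaginary frequency of 443i cm-1, and the path runs in one stage. How long are the two partial bonds? The calculation starts from C4-C6 at 1.46 Å at the reactant end of the path and ends with N2-C6 at 1.41 Å at the product end of the path. At the saddle point it gives 1.87 Å for N2-C6 and 1.80 Å for C4-C6 at the transition state.

Before we speak of bond orders we need a convention: charges are IAO charges and bond orders are Wiberg bond orders in the IAO basis, at B3LYP-D3(BJ)/def2-SVP. The calculation then gives a C4-C6 bond order of 0.53 at the transition state and an N2-C6 bond order of 0.42. So more of the old sigma bond remains, with nitrogen already engaged, than the forecaster had argued. On the scale of progress, the two forming and breaking bonds have made 46% of their change in bond order on average, and the calculation puts beside it a synchronicity of 0.89 at the transition state. What about the pictured charges? For the migrating carbon the calculation gives -0.14 e on C6 at the reactant end of the path and 0.01 e on C6 at the transition state. For the nitrile carbon it gives 0.12 e on C4 at the reactant end of the path and -0.09 e on C4 at the transition state.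

Now the energies, and again a convention comes in front: the level is M06-2X/def2-TZVP//B3LYP-D3(BJ)/def2-SVP in the gas phase and the energies are given in electronic energy, unless something else is named; a barrier is counted from the minimum at the reactant end of the path. How high is the saddle point? The calculation gives a barrier of 59.1 kcal/mol in electronic energy above the minimum at the reactant end of the path at M06-2X/def2-TZVP//B3LYP-D3(BJ)/def2-SVP in the gas phase. For the two ends it gives a reaction energy of 18.8 kcal/mol in electronic energy between the minima at the two ends of the path at M06-2X/def2-TZVP//B3LYP-D3(BJ)/def2-SVP in the gas phase. We can also ask how the functional weighs in: the same saddle point gives a barrier in electronic energy above the minimum at the reactant end of the path in the gas phase of 63.8 kcal/mol at B3LYP-D3(BJ)/def2-SVP, 58.4 kcal/mol at ωB97M-V/def2-TZVP and 59.1 kcal/mol at M06-2X/def2-TZVP.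

That leaves the guesses, one at a time. On the height: the blind forecast of 60.0 kcal/mol for the barrier in electronic energy above the minimum at the reactant end of the path at M06-2X/def2-TZVP//B3LYP-D3(BJ)/def2-SVP in the gas phase came out 0.9 kcal/mol too high, which counts as a hit. On the new bond to nitrogen: the blind forecast of 1.90 Å for N2-C6 at the transition state came out 0.03 Å too long, which counts as a hit. On the old bond to carbon: the forecast of 1.82 Å for C4-C6 came out 0.02 Å too long, which counts as a hit. On the place of the saddle point along the path: the blind forecast that the transition state would be central holds: this is a central transition state.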